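What sits on the reacting atoms, as drawn? The reaction is `C[N+:9](=[CH2:4])[CH2-:1].C[C:8]#[C:2]c1c(F)c(F)c(F)c(F)c1F>>C[N:9]1[CH2:4][C:8](C)=[C:2](c2c(F)c(F)c(F)c(F)c2F)[CH2:1]1`. The azomethine ylide `[CH2:4]=[N+:9]([CH2-:1])C` carries a methyl group on N9 and offers two methylene ends, C1 and C4. On the alkyne, C8 bears a methyl group and C2 bears the aryl ring. Two bonds form, C1-C2 and C4-C8, and a five-membered ring closes through N9. The one change is that aryl ring: pentafluorophenyl in the member drawn, 3-cyanophenyl in the other, whose alkyne is `C[C:8]#[C:2]c1cccc(C#N)c1`. The varied group stands directly on C2, an atom that gains a bond. The pentafluorophenyl ring has fluorines on both positions next to the point of attachment and on the position opposite it, while the 3-cyanophenyl ring has its one cyano group meta to that point.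

What should this change do? The forecaster reasoned that the filled orbital of the ylide would meet the empty orbital of the alkyne. Whatever lowers that empty orbital should lower the barrier, and an aryl ring able to take up negative charge at C2 should help as well. The forecaster mistakenly argued that a meta cyano group would withdraw only weakly, though its inductive pull is strong even from that position. The forecaster judged that five fluorines would pull much harder on the ring. Lone pairs on fluorine and a twist of the ring should eat into that advantage. The forecaster concluded that the pull would outweigh them, and that the pentafluorophenyl member would have the lower barrier by a definite gap.

Energies are given in electronic energy at ωB97M-V/def2-TZVP//B3LYP-D3(BJ)/def2-SVP in the gas phase and a barrier is counted from the complex of the two partners, unless something else is named. For the order of the two members, the blind forecast that the pentafluorophenyl member would have the lower barrier holds: the barrier in electronic energy above the complex of the two partners at ωB97M-V/def2-TZVP//B3LYP-D3(BJ)/def2-SVP in the gas phase for the 3-cyanophenyl member, 5.1 kcal/mol, is higher than that for the pentafluorophenyl member, 3.8 kcal/mol. The blind forecast of 2.0 kcal/mol for the gap by which the pentafluorophenyl member would lie below the other, both barriers taken in electronic energy above the complex of the two partners at ωB97M-V/def2-TZVP//B3LYP-D3(BJ)/def2-SVP in the gas phase, came out 0.7 kcal/mol too large, which counts as a hit.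

What does the change do, counted from one member to the other? The barrier in electronic energy above the complex of the two partners at ωB97M-V/def2-TZVP//B3LYP-D3(BJ)/def2-SVP in the gas phase of the 3-cyanophenyl member lies 1.3 kcal/mol above that of the pentafluorophenyl member.

Next, a sceptic needs to know where on the path each saddle point stands. The transition state is early in both members. And how far have C1-C2, at the changed ring, and C4-C8, at the methyl end, come there? By bond order is meant the Wiberg bond order in the IAO basis, at B3LYP-D3(BJ)/def2-SVP. The two members are about the same in the mean share of their change in bond order that the two forming bonds have made, the share of its change in bond order that C4-C8 has made, the share of its change in bond order that C1-C2 has made and the synchronicity, all at the transition state.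

Where does the step end? The reaction energy in electronic energy between the minima at the two ends of the path at ωB97M-V/def2-TZVP//B3LYP-D3(BJ)/def2-SVP in the gas phase for the pentafluorophenyl member, -81.5 kcal/mol, is lower than that for the 3-cyanophenyl member, -79.0 kcal/mol.

One more question remains: what do the same two barriers look like by the second method in use? The pentafluorophenyl member has a barrier of 2.5 kcal/mol in electronic energy above the complex of the two partners at B3LYP-D3(BJ)/def2-SVP in the gas phase for the pentafluorophenyl member. The 3-cyanophenyl member has a barrier of 4.0 kcal/mol in electronic energy above the complex of the two partners at B3LYP-D3(BJ)/def2-SVP in the gas phase for the 3-cyanophenyl member.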